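`COC(=O)[N:4]=[N+:8]=[N-:1].C[C:9](C)=[CH2:5]`

Bonds to make here: N4-C5 and N1-C9. Nothing breaks outright as drawn, while N4-N8 drops to a single bond and C5-C9 drops to a single bond. The reaction as drawn: `COC(=O)[N:4]=[N+:8]=[N-:1].C[C:9](C)=[CH2:5]>>COC(=O)[N:4]1[N:8]=[N:1][C:9](C)(C)[CH2:5]1`

The step drawn here, read from left to right, is a 1,3-dipolar cycloaddition of an azide to an alkene.

Reading the partners off the drawing. The azide `COC(=O)[N:4]=[N+:8]=[N-:1]` is a chain of three nitrogens. N4 carries the ester group: its carbonyl carbon is bonded straight to N4 and also bears a methoxy group. N8 sits in the middle of the chain with the formal plus charge, and N1 sits at the terminus with the formal minus charge. The alkene `C[C:9](C)=[CH2:5]` has a methylene end, C5, double bonded to C9, and C9 carries two methyl groups and no hydrogen.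

Now matching the labels. N4 pairs with the methylene carbon C5, and the terminal N1 pairs with C9, the carbon with the methyl groups. The drawn product `COC(=O)[N:4]1[N:8]=[N:1][C:9](C)(C)[CH2:5]1` has a five-membered ring and carries no formal charge. Its ring runs N4, N8, N1, C9, C5 and back to N4. Three ring atoms come from the azide and two from the alkene. In the product C9 is bonded to N1, C5 and the two methyl groups, and N4 is bonded to N8, C5 and the carbonyl carbon. The ester group and the two methyl groups take no part in the bond changes as drawn.

Now the calculation. The level is B3LYP-D3(BJ)/def2-SVP in the gas phase, the energies are given in electronic energy and a barrier is counted from the complex of the two partners, unless something else is named. Bond orders are Wiberg bond orders in the IAO basis. The path has a single stage.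

Where does the transition state lie? The transition state lies at 43% of the stretch of the path in which the bonds change. Look at N4-C5 and N1-C9 at that spot: the point at 43% of the stretch of the path in which the bonds change has an electronic energy at B3LYP-D3(BJ)/def2-SVP in the gas phase of 20.8 kcal/mol above the complex of the two partners, with 2.18 Å for N4-C5 (bond order 0.30), 2.16 Å for N1-C9 (0.33).

How high is the barrier? The climb comes out as a 20.8 kcal/mol barrier in electronic energy above the complex of the two partners at B3LYP-D3(BJ)/def2-SVP in the gas phase. Alongside it stands a 26.4 kcal/mol barrier in electronic energy above the complex of the two partners at ωB97M-V/def2-TZVP//B3LYP-D3(BJ)/def2-SVP in the gas phase.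

Is the transition state early or late? Early or late is judged here by the bond orders: on average the two forming bonds have come 33% of their way at the transition state (early under 40%, late over 60%), which makes it early; the place on the way, in per cent of the stretch, is a second measure.

Then on to N4-C5 and N1-C9 once more: the point at 74% of the stretch of the path in which the bonds change has an electronic energy at B3LYP-D3(BJ)/def2-SVP in the gas phase of 10.3 kcal/mol above the complex of the two partners, with 1.88 Å for N4-C5 (bond order 0.68), 1.80 Å for N1-C9 (0.72).

The path goes on beyond the point at 74% of that stretch: the energy there is still 33.4 kcal/mol above the minimum at the product end of the path. The calculation gives a reaction energy that comes to -23.1 kcal/mol in electronic energy between the minima at the two ends of the path at B3LYP-D3(BJ)/def2-SVP in the gas phase.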